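`O=[C:8]([CH:2]=[N+:6]=[N-:9])[CH2:1]C(F)F`

What has to be made and broken among C1, C2, C8 and N6? Look at the reaction: `O=[C:8]([CH:2]=[N+:6]=[N-:9])[CH2:1]C(F)F>>[N:9]#[N:6].O=[C:8]=[CH:2][CH2:1]C(F)F`. The step drawn here, read from left to right, is a Wolff rearrangement. On the left you have one molecule, a ketone whose carbonyl carbon C8 is bonded to the methylene carbon C1 and to C2, and C2 carries the diazo group, N6 and N9. N6 has a formal positive charge and N9 a formal negative charge. On the right you have two molecules: dinitrogen, built from N6 and N9, and a ketene, with C8 between the oxygen and C2. Neither molecule on the right has a formal charge. Which bond is new? C1-C2 forms. Which bonds are gone? C1-C8 breaks, and C2-N6 breaks. And the bond between C8 and C2? C8-C2 rises to a double bond, and you see N6-N9 drawn double on the left and triple on the right. What sits at the reacting atoms? C1 bears the difluoromethyl group, and C2 bears one hydrogen. A reaction energy here is the product side's energy less the reactant side's, taken between the separate, relaxed molecules of the two sides; in this class one molecule becomes two; a single level serves throughout, B3LYP-D3(BJ)/def2-SVP in the gas phase, for geometries and harmonic frequencies too. The electronic reaction energy of this step, -22.7 kcal/mol, becomes -25.4 kcal/mol with zero-point energy: the correction amounts to -2.7 kcal/mol. Zero-point energy is what vibrations hold even at absolute zero; two molecules made from one have fewer vibrations together than the one had. Over all 8,144 computed steps in which one molecule becomes two, whatever their class, none larger than 24 non-hydrogen atoms, the middle one of the corrections is -3.8 kcal/mol; four in five stay between -5.0 kcal/mol and -2.4 kcal/mol; for a step whose class is not counted, that gives: electronic reaction energy less 3.8 kcal/mol, margin 1.4 kcal/mol. For the 110 steps counted in this class alone the correction has a median of -2.9 kcal/mol and spans -3.0 kcal/mol to -2.7 kcal/mol in four cases of five; this step lies at the upper end of that range. With the class known, take 2.9 kcal/mol off a further step's electronic reaction energy to get the one with zero-point energy, with a margin of 0.2 kcal/mol (how far that range reaches from its median); the two margins come from how far the corrections scatter; the error of the level itself is in neither. On this step the coarser rule gives -26.5 kcal/mol against -25.4 kcal/mol computed: 1.1 kcal/mol apart, inside the coarser rule's margin of 1.4 kcal/mol. The class's rule yields -22.7 kcal/mol less 2.9 kcal/mol, that is -25.6 kcal/mol, and leaves 0.2 kcal/mol to the computed -25.4 kcal/mol: inside the class's margin of 0.2 kcal/mol; on this step the class's rule is the closer of the two. B3LYP-D3(BJ)/def2-SVP puts this step's electronic reaction energy too high: on the same geometries ωB97M-V/def2-TZVP gives -33.7 kcal/mol.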